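Notes on one fork. Both paths start from the same two molecules, the azide `CS(=O)(=O)[N:7]=[N+:4]=[N-:8]` and the alkene `[CH2:3]=[C:5](C)C1CC1`. In the azide, the methylsulfonyl group is bonded to N7, N4 is the middle nitrogen and N8 is the terminal one. As drawn, N4 has a formal plus and N8 a formal minus. In the alkene, C3 is the methylene end and C5 carries the methyl group and the cyclopropyl ring. The three nitrogens and the two alkene carbons end up in a ring of five atoms. What differs between the paths is which end meets which.

The substituted carbon at terminal nitrogen path is drawn `CS(=O)(=O)[N:7]=[N+:4]=[N-:8].C[C:5](C1CC1)=[CH2:3]>>CS(=O)(=O)[N:7]1[N:4]=[N:8][C@@:5](C)(C2CC2)[CH2:3]1`. Here N7-C3 forms and N8-C5 forms. The product is `C[C@:5]1(C2CC2)[CH2:3][N:7](S(C)(=O)=O)[N:4]=[N:8]1`, where the sulfonyl-bearing N7 has the methylene carbon as its ring neighbour and N8 is bonded to C5.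

The substituted carbon at substituted nitrogen path is drawn `CS(=O)(=O)[N:7]=[N+:4]=[N-:8].C[C:5](C1CC1)=[CH2:3]>>CS(=O)(=O)[N:7]1[N:4]=[N:8][CH2:3][C@@:5]1(C)C1CC1`. Here N7-C5 forms and N8-C3 forms. The product is `C[C@@:5]1(C2CC2)[CH2:3][N:8]=[N:4][N:7]1S(C)(=O)=O`, where N7 is bonded directly to C5 and N8 to the methylene carbon. The two rings hold the same atoms in a different order. In both products the formal charges of the azide are gone. On both paths C3-C5 drops to a single bond and N7-N4 drops to a single bond.

One definition for the bookkeeping: by bond order is meant the Wiberg bond order in the IAO basis, at B3LYP-D3(BJ)/def2-SVP. Now what is open. How long are the two new bonds at each transition state, and how far have they come there? How high is each barrier? Which path has the lower one, and by how much? And in what way do the two transition states differ?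

Start with the terminal nitrogen path. At its transition state the reacting atoms N7, N4, N8, C5 and C3 form a ring of five atoms. Do the two new bonds have equal lengths at that point? N7-C3 at the transition state of the substituted carbon at terminal nitrogen path, 2.17 Å, and N8-C5, 2.19 Å, are about the same. And how far have they come? On average the two forming bonds stand at 34% of their change in bond order at the transition state of the substituted carbon at terminal nitrogen path.

Now the same two questions for the substituted nitrogen path, whose transition state also has a ring of five reacting atoms. The pair to look at here is N7-C5 and N8-C3. N8-C3 at the transition state of the substituted carbon at substituted nitrogen path, 2.14 Å, is shorter than N7-C5, 2.27 Å. For their progress, on average the two forming bonds stand at 30% of their change in bond order at the transition state of the substituted carbon at substituted nitrogen path.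

Next come the barriers. Here the level is ωB97M-V/def2-TZVP//B3LYP-D3(BJ)/def2-SVP in the gas phase, energies are told in electronic energy and a barrier is measured from the separated molecules, save where something else is named. Going from the substituted carbon at substituted nitrogen path to the substituted carbon at terminal nitrogen path raises the barrier in electronic energy above the separated molecules at ωB97M-V/def2-TZVP//B3LYP-D3(BJ)/def2-SVP in the gas phase by 3.1 kcal/mol, from 16.7 kcal/mol to 19.8 kcal/mol. On the fork itself, the substituted carbon at substituted nitrogen path is favoured over the substituted carbon at terminal nitrogen path, of the paths computed.

What sets the two transition states apart? Take the question of where each one stands along its path: the transition state is early in both paths. Then the progress of the new bonds, set side by side: the mean share of their change in bond order that the two forming bonds have made at the transition state of the substituted carbon at substituted nitrogen path, 30%, and that at the transition state of the substituted carbon at terminal nitrogen path, 34%, are about the same. How evenly do the two new bonds form on each path? The synchronicity at the transition state of the substituted carbon at terminal nitrogen path, 0.99, is larger than that at the transition state of the substituted carbon at substituted nitrogen path, 0.78.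

Now the far end of each path, the two ring products measured against the starting molecules. The reaction energy in electronic energy between the separate, relaxed molecules of the two sides at ωB97M-V/def2-TZVP//B3LYP-D3(BJ)/def2-SVP in the gas phase on the substituted carbon at terminal nitrogen path, -32.2 kcal/mol, is lower than that on the substituted carbon at substituted nitrogen path, -31.0 kcal/mol.

One more pair of barrier numbers belongs in these notes, to set beside the first pair when I come back to this. The barrier in electronic energy above the separated molecules at B3LYP-D3(BJ)/def2-SVP in the gas phase on the substituted carbon at terminal nitrogen path, 11.9 kcal/mol, is higher than that on the substituted carbon at substituted nitrogen path, 9.1 kcal/mol.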